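Start with what the forecaster could see: the two structures, the bonds that change, the level of theory and the medium. What could it not see? Any number from the calculation.

Here is the step as drawn: `O=C[C:5]([CH:8]=[CH2:2])=[CH2:9].Fc1ccc([CH:4]=[O:7])cc1>>O=C[C:5]1=[CH:8][CH2:2][O:7][C@@H:4](c2ccc(F)cc2)[CH2:9]1`. The step drawn here, read from left to right, is a hetero-Diels-Alder reaction of a diene with a heterodienophile. Partner A is `[CH2:2]=[CH:8][C:5](=[CH2:9])C=O`, which bears C2, C5, C8 and C9, and partner B is `[O:7]=[CH:4]c1ccc(F)cc1`, which bears C4 and O7. Read the structures with me. Two bonds form, C9-C4 and C2-O7, and they close a ring of six atoms: C2, C8, C5, C9, C4 and O7. C5-C8 rises to a double bond. C9-C5 and C8-C2 each drop to a single bond, and so does C4-O7. The aldehyde group stays on C5 throughout.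

What would you reason from that, with nothing else to hand? The forecaster reasoned that the aldehyde group on C5 would make the diene electron-poor. It expected the aldehyde of partner B to be electron-poor as well, and it judged that this pairing should raise the barrier. It guessed a climb above that of a simple all-carbon partner.

Then the lengths. The forecaster mistook C9 for the more nucleophilic end of the diene, though the aldehyde group on C5 makes C9 the electrophilic end, and it took C4 to be the electrophilic carbon of partner B. The forecaster expected C9-C4 to be moderately short at the transition state. By that reasoning, C2-O7 should be especially long, since the oxygen would meet the less activated end of the diene.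

And the look of the transition state? The forecaster concluded that it should sit near the middle of the path.

Now open the calculation. How high is the climb, and what goes into it? Unless the sentence names something else, read every energy as electronic energy at ωB97X-D/def2-TZVP on geometries from B3LYP-D3(BJ)/def2-SVP in the gas phase and every barrier as measured from the separated molecules. This step's numbers are for its exo transition state. The 26.3 kcal/mol of electronic energy to distort partner A, the 11.3 kcal/mol of electronic energy to distort partner B and the electronic interaction energy of -16.4 kcal/mol between them add up to the barrier of 21.2 kcal/mol in electronic energy above the separated molecules at B3LYP-D3(BJ)/def2-SVP in the gas phase. Next comes a 27.6 kcal/mol barrier above the separated molecules, in electronic energy at ωB97X-D/def2-TZVP//B3LYP-D3(BJ)/def2-SVP in the gas phase. The blind forecast of 30.0 kcal/mol for the barrier in electronic energy above the separated molecules at ωB97X-D/def2-TZVP//B3LYP-D3(BJ)/def2-SVP in the gas phase lies 2.4 kcal/mol over the calculated value.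

And the far end of the path? The step comes to a reaction energy of -25.9 kcal/mol between the separate, relaxed molecules of the two sides, in electronic energy at ωB97X-D/def2-TZVP//B3LYP-D3(BJ)/def2-SVP in the gas phase.

Which frontier pairing lies closer? The gap from the HOMO of partner A to the LUMO of partner B at B3LYP-D3(BJ)/def2-SVP, 5.0 eV, and the gap from the HOMO of partner B to the LUMO of partner A at B3LYP-D3(BJ)/def2-SVP, 4.9 eV, are about the same.

Turn to the geometry, and take the new carbon-carbon contact. The optimised structure has C9-C4 measuring 2.13 Å at the transition state. The forecast of 2.05 Å for C9-C4 is 0.08 Å shorter than the calculated value and counts as a hit. Now the carbon-oxygen contact, where you find C2-O7 measuring 1.95 Å. The forecast of 2.45 Å for C2-O7 is 0.50 Å longer than the calculated value. For scale, you also have C9-C4 measuring 1.54 Å at the product end of the path and C2-O7 measuring 1.40 Å.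

Does charge move between the partners? Bond orders are Wiberg bond orders in the IAO basis and charges are IAO charges, at B3LYP-D3(BJ)/def2-SVP. In those terms, partner A has given up 0.16 e of charge at the transition state, and partner B has taken up 0.16 e of charge at the transition state. Look next at two atoms of the new bonds. At the diene end you read -0.27 e on C2 at the reactant end of the path and -0.11 e on C2 at the transition state. The aldehyde carbon of partner B shows 0.25 e on C4 at the reactant end of the path and 0.15 e on C4 at the transition state.

What of the bonds themselves? The bond order of C9-C4 at the transition state, 0.42, and that of C2-O7, 0.41, are about the same. The skeleton of partner A shows a bond order of 1.37 for C5-C8 at the transition state, a bond order of 1.39 for C9-C5 and a bond order of 1.43 for C8-C2. The carbonyl of partner B shows a bond order of 1.42 for C4-O7.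

How far have the forming bonds come? On average the two forming bonds stand at 42% of their change in bond order, and at the transition state, C9-C4 and C2-O7 are about equally far along. The path runs in one stage. That leaves the place of the transition state along the path: the blind forecast that the transition state would be central holds: this is a central transition state.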